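Where on its path does the saddle point of this step lie, and how does that place stand among the steps of its class?

The bonds to be made and broken can be read from the labels in this drawing: `N#C[C:7]#[CH:4].C[BH:5]C>>C[B:5](C)[C:7](C#N)=[CH2:4]`. C7-B5 and C4-H5 are the two bonds that form, and B5-H5 is the one that breaks. The step drawn here, read from left to right, is a hydroboration of an alkyne by a free monomeric borane, boron and hydrogen adding to one side over four centres.

Let us walk through the structures slowly, one molecule at a time, and keep the labels in view. One molecule is `N#C[C:7]#[CH:4]`, a short unbranched chain of four heavy atoms. C4 is its terminal carbon and carries one hydrogen. C7 is the inner alkyne carbon and carries the cyano group. C7-C4 is drawn as a triple bond in this molecule.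

The other molecule is `C[BH:5]C`, dimethylborane. B5 carries two methyl groups and the hydrogen H5, three bonds at boron. H5 is the atom that travels to C4.

Now follow the labels into the product, `C[B:5](C)[C:7](C#N)=[CH2:4]`. B5 is joined to C7, so boron ends on the carbon that bears the cyano group. The former H5 is joined to C4, so C4 now carries two hydrogens and stands as a methylene end. C7-C4 is drawn as a double bond in the product. B5 again has three bonds, to its two methyl groups and to C7. C7 now holds both the dimethylboryl group and the cyano group.

So the reacting atoms are four: B5, H5, C7 and C4. Look at what sits on them and beside them in the drawing. The cyano group stands on C7 and is drawn alike on both sides of the arrow. The two methyl groups stand on B5 and are likewise drawn alike on both sides. C4 keeps the hydrogen it carried from the start, and that hydrogen stands beside H5 in the product.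

Counted from the complex of the two partners, the energies are electronic, at B3LYP-D3(BJ)/def2-SVP in the gas phase; how far a bond has come is measured by the share made of its change in Wiberg bond order from end to end of the path. 8.9 kcal/mol is the barrier, -53.4 kcal/mol the reaction energy. The saddle point has C7-B5 at 1.94 Å (bond order 0.39), C4-H5 at 1.87 Å (bond order 0.11) and B5-H5 at 1.25 Å (bond order 0.76). The 92 steps of its class, computed alike, have a median of 28% for how far the three forming and breaking bonds have come at the saddle point, and eight of ten lie between 21% and 34%; here it is 24% on the mean: this step lies inside that span. Halved at the median of their reaction energies, -48.9 kcal/mol, these steps show a median of 26% at the saddle points of the more downhill half and of 29% in the other half: 3 points apart, the more downhill half the less far along, but step by step the tie is weak (a correlation of +0.27 between reaction energy and progress; under +0.50): in this class the two halves do not part clearly; this step is of the more downhill half. Three classes computed alike, in the order of their median reaction energies, each with that median and with the median of how far the bonds have come at its saddle points: this step's class, 92 steps: -48.9 kcal/mol, 28%; a [4+2] cycloaddition of an alpha-oxoketene with a carbonyl compound to a 1,3-dioxin-4-one, 179 steps: -23.6 kcal/mol, 23%; a loss of dinitrogen from a 2,5-disubstituted tetrazole to a nitrile imine, 328 steps: +20.2 kcal/mol, 68%. In this step's class the bonds have come within 7 points of the class's median in eight of ten or more of the steps: so much to allow for on a next step of the class.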